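Read as drawn, `CC[C:1]1=[CH:2][CH2:5][C:3](=[O:9])[C@@H:7]1C>>CC/[C:1]([CH:2]=[CH2:5])=[CH:7]\C.[C-:3]#[O+:9]` has alkyl groups at two of its reacting atoms. An ethyl group sits on C1 and a methyl group on C7, and these two carbons are bonded to each other. C2 carries one hydrogen, C5 carries two, and C7 carries one hydrogen beside its methyl group. C3 carries no hydrogen and no carbon group outside the ring: its partners are C5, C7 and the carbonyl oxygen O9. The step drawn here, read from left to right, is a cheletropic loss of carbon monoxide from a cyclic ketone to a diene.

The ketone `CC[C:1]1=[CH:2][CH2:5][C:3](=[O:9])[C@@H:7]1C` is a single five-membered ring of carbon atoms with one carbonyl group and one carbon-carbon double bond. Going round it from the carbonyl carbon, C3 is joined to C5, C5 to C2, C2 to C1 by the double bond of the ring, C1 to C7, and C7 back to C3. The carbonyl carbon thus has a methylene neighbour on one side, C5, and a methyl-bearing ring carbon on the other, C7. C7 is the one stereocentre drawn in the ketone.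

Two bonds break in this step, C5-C3 and C7-C3, and these are the two bonds that tie C3 to the ring. C3 leaves with O9 as carbon monoxide, `[C-:3]#[O+:9]`, and the bond between these two atoms, drawn double in the ketone, is drawn triple in the small molecule, with a formal negative charge on C3 and a formal positive charge on O9. The other four ring carbons stay as an open chain, C5, C2, C1, C7, in the diene `[CH2:5]=[CH:2]/[C:1](=[CH:7]/C)CC`. No bond forms between atoms that were apart. What changes in that chain is the placing of its double bonds. C5-C2 rises to a double bond, and C5 becomes a methylene end. C1-C7 rises to a double bond, drawn with a defined geometry. C2-C1 drops to a single bond. The ethyl group stays on C1, now an inner carbon of the diene, and the methyl group stays on C7, now one terminus of it.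

Counted from the minimum at the reactant end of the path, the energies are electronic, at B3LYP-D3(BJ)/def2-SVP in the gas phase; how far a bond has come is measured by the share made of its change in Wiberg bond order from end to end of the path. This step's barrier is 52.2 kcal/mol and its reaction energy +28.4 kcal/mol. The saddle point has C5-C3 at 2.12 Å (bond order 0.41) and C7-C3 at 2.11 Å (bond order 0.41). The 333 steps of its class, computed alike, have a median of 58% for how far the two breaking bonds have come at the saddle point, and eight of ten lie between 56% and 60%; here it is 58% on the mean: this step lies inside that span. Halved at the median of their reaction energies, +28.4 kcal/mol, these steps show a median of 57% at the saddle points of the less uphill half and of 58% in the other half: within a point of each other: in this class the two halves do not part; this step is of the less uphill half. Beside two other classes computed alike, from the most downhill on, each with its median reaction energy and the median of how far the bonds have come at its saddle points: a Diels-Alder reaction, 3,848 steps: -34.9 kcal/mol, 35%; a hetero-Diels-Alder reaction of a heterodiene with an alkene, 165 steps: -29.0 kcal/mol, 35%; this step's class, 333 steps: +28.4 kcal/mol, 58%. On a next step of this step's class allow for 2 points to either side of the class's median: eight of ten or more of its steps lie within that.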